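How high is the barrier for the step `CC[C:2](CCC/[CH:8]=[CH:3]/[CH:5]=[CH2:6])=[CH2:9]>>CC[C@:2]12CCC[C@H:8]1[CH:3]=[CH:5][CH2:6][CH2:9]2`, and what does its transition state look like?

Good question, and we can take it in the order that a person with only the drawing would. On seeing these structures, the forecaster thought that C8, C3, C5 and C6 would act as a four-carbon diene and that C2 and C9 would act as the alkene partner.

As drawn, from left to right, this step is an intramolecular Diels-Alder reaction.

Let us read the drawing before going on. A chain of three methylene groups joins C8 to C2, and C2 also bears an ethyl group. C6 and C9 are both methylene ends. Two bonds form, C6-C9 and C8-C2. In the drawing C5-C3 rises to a double bond, while C6-C5, C3-C8 and C9-C2 each drop to a single bond. The product holds a five-membered ring fused to a six-membered ring.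

Now the reasoning on the barrier. The forecaster reasoned that neither partner would have a strong donor or acceptor group, and it reasoned that no electronic help would come from either side. The barrier should then depend on three costs: the loss of conjugation in the diene, bringing the tether round, and making C2 a quaternary carbon. The forecaster judged that the tether would lower the barrier slightly and that the substitution at C2 would raise it. The forecaster concluded that the barrier would be typical of a simple diene meeting an unactivated alkene.

Next came the two new bonds. The forecaster reasoned that C9 would be the freer carbon of the alkene and that C6-C9 would be the more advanced bond. It expected C8-C2 to stay longer because C2 would carry two alkyl groups. The tether should offset this only in part. The forecaster pictured both new bonds as roughly midway to completion, and it judged that the transition state would be central.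

So what does the calculation say? Start with the energy. Unless something else is named, barriers are counted from the reactant at its lowest located minimum and given in electronic energy, in the gas phase, at ωB97M-V/def2-TZVP//B3LYP-D3(BJ)/def2-SVP. For this step the calculation gives a barrier of 28.8 kcal/mol at ωB97M-V/def2-TZVP//B3LYP-D3(BJ)/def2-SVP in the gas phase, in electronic energy, above the reactant at its lowest located minimum. The blind forecast of 27.0 kcal/mol for the barrier in electronic energy above the reactant at its lowest located minimum at ωB97M-V/def2-TZVP//B3LYP-D3(BJ)/def2-SVP in the gas phase came out 1.8 kcal/mol too low, which counts as a hit. Over the whole step the energy balance is a reaction energy of -36.8 kcal/mol at ωB97M-V/def2-TZVP//B3LYP-D3(BJ)/def2-SVP in the gas phase, in electronic energy, between the reactant and the product, each at its lowest located minimum.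

Now to the structure at the top of the climb. The path runs in one stage. The optimised saddle point has C6-C9 measuring 2.15 Å at the transition state. The forecast of 2.15 Å for C6-C9 came out exactly right, which counts as a hit. The other new bond comes out as C8-C2 measuring 2.37 Å. The forecast of 2.35 Å for C8-C2 came out 0.02 Å too short, which counts as a hit. Set side by side, C8-C2 at the transition state, 2.37 Å, is longer than C6-C9, 2.15 Å. For scale, the product structure carries C6-C9 measuring 1.53 Å at the product end of the path and C8-C2 measuring 1.56 Å.

Distances are one view, and bond orders are another. The bond orders are of Wiberg's kind, in the IAO basis and the charges are IAO charges, at B3LYP-D3(BJ)/def2-SVP. The two new bonds stand at C6-C9 with a bond order of 0.43 at the transition state and C8-C2 with a bond order of 0.29. In direct comparison, the bond order of C8-C2 at the transition state, 0.29, is smaller than that of C6-C9, 0.43. Along the four-carbon unit the transition state has C6-C5 with a bond order of 1.47 at the transition state, C5-C3 with a bond order of 1.38 and C3-C8 with a bond order of 1.51. Between the alkene carbons it has C9-C2 with a bond order of 1.49.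

Charges give a further view of the four carbons that bond. At one methylene end we have a charge of -0.29 e on C6 at the reactant end of the path beside a charge of -0.25 e on C6 at the transition state. At the other we have a charge of -0.31 e on C9 at the reactant end of the path beside a charge of -0.27 e on C9 at the transition state. At the tether end of the diene we have a charge of -0.11 e on C8 at the reactant end of the path beside a charge of -0.13 e on C8 at the transition state. At the alkene carbon with the ethyl group we have a charge of 0.03 e on C2 at the reactant end of the path beside a charge of 0.01 e on C2 at the transition state.

That leaves your question about the look of the transition state. How far have the two new bonds come? C6-C9 has made 42% of its change in bond order, and C8-C2 has made 30% of its change in bond order. The two forming bonds have made 36% of their change in bond order on average. The blind forecast that the transition state would be central does not hold: this is an early transition state.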